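`CC[C:5]([CH:6]=[CH2:7])=[CH2:8].Clc1ccccc1[CH:9]=[O:2]`

Six atoms form the ring in which the bonds change at the saddle point: C5, C6, C7, C9, O2 and C8. The step as drawn runs `CC[C:5]([CH:6]=[CH2:7])=[CH2:8].Clc1ccccc1[CH:9]=[O:2]>>CC[C:5]1=[CH:6][CH2:7][C@H:9](c2ccccc2Cl)[O:2][CH2:8]1`. The step drawn here, read from left to right, is a hetero-Diels-Alder reaction of a diene with a heterodienophile.

As a synthetic chemist, I start with the two partners. The diene carries an ethyl group on C5, and its two open ends are the methylene carbons C7 and C8. The aldehyde carries a chlorophenyl group on C9, and its oxygen is O2. C7-C9 forms and C8-O2 forms. C6-C5 rises to a double bond. C7-C6 drops to a single bond, C5-C8 drops to a single bond and C9-O2 drops to a single bond. The product is a six-membered ring that holds O2 and bears the chlorophenyl group on C9. The saddle point is endo.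

That saddle point and the minima on both sides were optimised at B3LYP-D3(BJ)/def2-SVP, and every other level here is a single point on those geometries. How high is the barrier for this step? What do the other levels give for the same saddle point, and how far apart do the numbers lie? Here the level is B3LYP-D3(BJ)/def2-SVP in the gas phase, energies are told in electronic energy and a barrier is measured from the separated molecules, save where something else is named. The calculation arrives at a barrier of 17.8 kcal/mol above the separated molecules, in electronic energy at B3LYP-D3(BJ)/def2-SVP in the gas phase. On the same optimised structures, the second level gives a barrier of 15.7 kcal/mol above the separated molecules, in electronic energy at PBE0-D3(BJ)/def2-SVP//B3LYP-D3(BJ)/def2-SVP in the gas phase. The third level gives a barrier of 25.1 kcal/mol above the separated molecules, in electronic energy at ωB97X-D/def2-TZVP//B3LYP-D3(BJ)/def2-SVP in the gas phase.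

Now the reaction energies, taken level by level in the same order. The optimised minima yield a reaction energy that comes to -26.1 kcal/mol between the separate, relaxed molecules of the two sides, in electronic energy at B3LYP-D3(BJ)/def2-SVP in the gas phase. Next stands a reaction energy that comes to -35.1 kcal/mol between the separate, relaxed molecules of the two sides, in electronic energy at PBE0-D3(BJ)/def2-SVP//B3LYP-D3(BJ)/def2-SVP in the gas phase. The third entry is a reaction energy that comes to -25.8 kcal/mol between the separate, relaxed molecules of the two sides, in electronic energy at ωB97X-D/def2-TZVP//B3LYP-D3(BJ)/def2-SVP in the gas phase.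

How far does each barrier lie from the one at the level of the geometry? Taking the second level, with B3LYP-D3(BJ)/def2-SVP as the reference, PBE0-D3(BJ)/def2-SVP//B3LYP-D3(BJ)/def2-SVP gives a barrier, counted from the separated molecules, that is 2.1 kcal/mol lower, in electronic energy in the gas phase. For the third level, with B3LYP-D3(BJ)/def2-SVP as the reference, ωB97X-D/def2-TZVP//B3LYP-D3(BJ)/def2-SVP gives a barrier, counted from the separated molecules, that is 7.3 kcal/mol higher, in electronic energy in the gas phase.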